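Student: If I swap the alkenyl group on the nitrogen of this carbodiimide, what happens to the addition of dihydrogen to it?

Let us read the drawings. The prop-1-enyl (trans) member is `C/C=C/[N:5]=[C:9]=N.[H][H]>>[H]/N=[CH:9]/[NH:5]/C=C/C`. The 3-methylbut-2-en-2-yl member is `CC(C)=C(C)[N:5]=[C:9]=N.[H][H]>>[H]/N=[CH:9]/[NH:5]C(C)=C(C)C`. In both, the hydrogen molecule lies alongside N5 and C9 of the cumulated unit. C9-Ha forms, N5-Hb forms, and Hb-Ha breaks. The reacting atoms form a ring of four atoms at the transition state. The product is one molecule, a formamidine with the alkenyl group on N5.

What is changed is the group on N5, an atom that takes up a bond to hydrogen. In `C/C=C/[N:5]=[C:9]=N` the alkene carbon attached to N5 carries a hydrogen, and the other alkene carbon carries one methyl group. In `CC(C)=C(C)[N:5]=[C:9]=N` every alkene position is methylated, including the carbon bonded directly to N5. C9 is one atom further from the change, and the terminal nitrogen is the same in both.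

Three questions are open. How high is each barrier? How long are the two new bonds in each four-membered ring? Where does each step come out in energy?

A convention is needed for the energies: barriers are counted from the separate reactants, each as the data set optimised it on its own; unless something else is named they are given in electronic energy, in the gas phase, at B3LYP-D3/TZVP. The energies are the RGD1 data set's own, at B3LYP-D3/TZVP; the set assigned each saddle point to its reaction with a trained classifier and reports no path followed from any of them at a DFT level; bond orders and charges are ours, at B3LYP-D3(BJ)/def2-SVP on the data set's geometries. On the barriers, going from the 3-methylbut-2-en-2-yl member to the prop-1-enyl (trans) member lowers the barrier in electronic energy at B3LYP-D3/TZVP in the gas phase (above the separate reactants, each as the data set optimised it on its own) by 2.7 kcal/mol, from 65.7 kcal/mol to 63.0 kcal/mol.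

Now the saddle points. The group stands on N5. The bond to ask about next is N5-Hb: N5-Hb at the transition state of the 3-methylbut-2-en-2-yl member, 1.35 Å, is shorter than that bond at the transition state of the prop-1-enyl (trans) member, 1.39 Å. Its partner in the ring is the bond at the carbon: C9-Ha at the transition state of the 3-methylbut-2-en-2-yl member, 1.56 Å, is longer than that bond at the transition state of the prop-1-enyl (trans) member, 1.51 Å. For the remaining quantities, the two members are about the same in the Hb-Ha distance, the mean share of their change in bond order that the three forming and breaking bonds have made and the synchronicity, all at the transition state.

How far has each bond changed? A word on the measure: the bond orders are of Wiberg's kind, in the IAO basis, at B3LYP-D3(BJ)/def2-SVP on the data set's geometries. In the one member, at the transition state of the prop-1-enyl (trans) member, C9-Ha and N5-Hb are about equally far along, and Hb-Ha is further along than N5-Hb at the transition state of the prop-1-enyl (trans) member. In the other, N5-Hb and C9-Ha are about equally far along at the transition state of the 3-methylbut-2-en-2-yl member, and at the transition state of the 3-methylbut-2-en-2-yl member, Hb-Ha is further along than N5-Hb. On where the saddle point lies between the two sides, the transition state is central in both members.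

That leaves the product side, where the calculation finds that the reaction energy in electronic energy at B3LYP-D3/TZVP in the gas phase (between the molecules of the two sides, each as the data set optimised it on its own) for the prop-1-enyl (trans) member, -28.0 kcal/mol, is lower than that for the 3-methylbut-2-en-2-yl member, -25.7 kcal/mol.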